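Trust nothing yet, and start at the reactant end of the path, with two molecules exactly as drawn. The whole change is written `C/[C:4](C(=O)C(F)(F)F)=[S+:9]\[O-:7].c1coc(C[C:1]#[CH:5])n1>>C[C@@:4]1(C(=O)C(F)(F)F)[S:9][O:7][C:1](Cc2ncco2)=[CH:5]1`. As drawn, from left to right, this step is a 1,3-dipolar cycloaddition of a sulfine (a thiocarbonyl oxide) to an alkyne. This sulfine has two forms, and this step starts from the one with the larger group on carbon across from the oxygen; its barrier and reaction energy count from that form alone.

Now the atoms, one at a time. The sulfine is `C/[C:4](=[S+:9]\[O-:7])C(=O)C(F)(F)F`. Its C4 carries a methyl group and a trifluoroacetyl group, and it is drawn with a double bond to S9. S9 carries the formal positive charge and is bonded to O7, which carries the formal negative charge. The alkyne is `[CH:5]#[C:1]Cc1ncco1`. Its triple bond joins C1 to C5. C5 bears a hydrogen, and C1 bears a methylene group that leads on to a five-membered ring of three carbons, one oxygen and one nitrogen. That ring and the trifluoroacetyl group are drawn alike on both sides of the arrow.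

Two bonds form in the drawing: C4-C5 and O7-C1. The atoms C4, S9, O7, C1 and C5 then close into one five-membered ring, and the product is `C[C@:4]1(C(=O)C(F)(F)F)[CH:5]=[C:1](Cc2ncco2)[O:7][S:9]1`. In that ring C4-S9 drops to a single bond, and C5-C1 is drawn as a double bond. S9-O7 is drawn single on both sides.

A drawing is a claim about atoms, and the numbers that test it need stated terms: energies are given in electronic energy at B3LYP-D3(BJ)/def2-SVP in the gas phase and a barrier is counted from the complex of the two partners, unless something else is named. The bond orders are of Wiberg's kind, in the IAO basis. The path runs in one stage.

Where, along that path, does the transition state lie? 38% of the stretch of the path in which the bonds change lies before the transition state. What do C4 and C5, and O7 and C1, show once the path has come that far? At 38% of the stretch of the path in which the bonds change, the electronic energy at B3LYP-D3(BJ)/def2-SVP in the gas phase is 22.5 kcal/mol above the complex of the two partners, with C4-C5 at 2.20 Å (bond order 0.34), O7-C1 at 2.15 Å (0.29).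

How high is the barrier, counted at two levels of theory? The calculation gives a barrier of 22.5 kcal/mol above the complex of the two partners, in electronic energy at B3LYP-D3(BJ)/def2-SVP in the gas phase. Beside it stands a barrier of 29.6 kcal/mol above the complex of the two partners, in electronic energy at ωB97M-V/def2-TZVP//B3LYP-D3(BJ)/def2-SVP in the gas phase.

How far have the bond changes come at that transition state? Judged by how far the bond changes have come at the transition state, 31% on average (under 40% early, over 60% late), the transition state is early; the per cent of the stretch says where it lies on the way, which is another measure.

What do C4-C5 and O7-C1 show at a point past the transition state? At 74% of the stretch of the path in which the bonds change, the electronic energy at B3LYP-D3(BJ)/def2-SVP in the gas phase is 3.8 kcal/mol below the complex of the two partners, with C4-C5 at 1.80 Å (bond order 0.83), O7-C1 at 1.74 Å (0.78). At 74% of that stretch the path is not yet at its end: the energy there lies 46.8 kcal/mol above the minimum at the product end of the path. The calculation finds a reaction energy of -50.6 kcal/mol between the minima at the two ends of the path, in electronic energy at B3LYP-D3(BJ)/def2-SVP in the gas phase. Oxidised sulfur needs a larger basis than def2-SVP. B3LYP-D3(BJ)/def2-SVP puts this step's reaction energy too low: on the same geometries ωB97M-V/def2-TZVP gives -45.0 kcal/mol.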